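A: The forecaster could see the structures, the bonds that change, the level and the medium. It saw no number of the calculation: no energy, no length and no bond order. The step as drawn is `C[C:8]1=[C:6](C)[N:5](c2ccccc2)[C:7](=[O:1])[C:2]1=O>>C[C:8](/[C:6](C)=[N:5]/c1ccccc1)=[C:2]=O.[C-:7]#[O+:1]`.

B: What can be read off the drawing?

A: As drawn, from left to right, this step is a loss of carbon monoxide from a pyrrole-2,3-dione to an imidoylketene. The reactant has a five-membered ring of N5, C7, C2, C8 and C6. C7 carries O1 and stands between N5 and C2. N5 carries a phenyl group, and C6 and C8 each carry a methyl group. N5-C7 and C7-C2 break, and C7 leaves with O1. C2-C8 rises to a double bond in the ketene, N5-C6 rises to a double bond, C7-O1 rises to a triple bond, and C8-C6 drops to a single bond.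

B: What did the forecaster make of the two breaking bonds?

A: The forecaster reasoned that a bond between two carbonyl carbons would be long and weak. It expected C7-C2 to be largely broken at the transition state. It reasoned that the nitrogen lone pair would strengthen N5-C7 as an amide bond. It expected that bond only to have begun to lengthen.

B: And the barrier and the look of the transition state?

A: The forecaster argued that the step would sacrifice an amide bond and form a cumulene. It judged that the transition state would be central along the path.

B: What does the calculation give for the path itself?

A: The path runs in one stage, with a single imaginary frequency of 196i cm-1.

B: Take N5-C7.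

A: The optimised structures have N5-C7 at 1.40 Å at the reactant end of the path and N5-C7 at 2.16 Å at the transition state. The forecast of 1.62 Å for N5-C7 came out 0.54 Å too short.

B: And C7-C2?

A: The same two structures have C7-C2 at 1.56 Å at the reactant end of the path and C7-C2 at 2.31 Å at the transition state. The forecast of 2.05 Å for C7-C2 came out 0.26 Å too short.

B: How does the imaginary mode divide the stretching?

A: N5-C7 makes up 36% of the stretching of the two breaking bonds in the imaginary mode, and C7-C2 makes up 64% of the stretching of the two breaking bonds in the imaginary mode.

B: What describes the electrons at the saddle point?

A: Two measures come in now. By bond order is meant the Wiberg bond order in the IAO basis, by charge the IAO charge, at B3LYP-D3(BJ)/def2-SVP. For the carbon that leaves, the calculation has C7 with a charge of 0.38 e at the reactant end of the path and C7 with a charge of 0.17 e at the transition state. Its bond to oxygen shows a C7-O1 bond order of 2.36. The atoms N5, C6, C8 and C2 show an N5-C6 bond order of 1.66, a C2-C8 bond order of 1.50 and a C8-C6 bond order of 1.14.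

B: And the two breaking bonds?

A: The bond order of N5-C7 at the transition state, 0.26, and that of C7-C2, 0.21, are about the same. N5-C7 has covered 78% of the way to its product bond order at the transition state, and C7-C2 has covered 76% of the way to its product bond order. On average the two breaking bonds stand at 77% of their change in bond order, with a synchronicity of 0.99 at the transition state. The blind forecast that the transition state would be central does not hold: the saddle point is late.

B: That leaves the energy.

A: The level is ωB97M-V/def2-TZVP//B3LYP-D3(BJ)/def2-SVP in the gas phase and the energies are given in free energy (harmonic, 1 M), unless something else is named; a barrier is counted from the minimum at the reactant end of the path. Between the two ends of the step the calculation has a reaction energy of 20.5 kcal/mol in free energy (harmonic, 1 M) between the minima at the two ends of the path at ωB97M-V/def2-TZVP//B3LYP-D3(BJ)/def2-SVP in the gas phase.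

B: And the climb to the saddle point?

A: The calculation puts it at a barrier of 40.1 kcal/mol in free energy (harmonic, 1 M) above the minimum at the reactant end of the path at ωB97M-V/def2-TZVP//B3LYP-D3(BJ)/def2-SVP in the gas phase. The blind forecast of 34.0 kcal/mol for the barrier in free energy (harmonic, 1 M) above the minimum at the reactant end of the path at ωB97M-V/def2-TZVP//B3LYP-D3(BJ)/def2-SVP in the gas phase came out 6.1 kcal/mol too low.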